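Take the drawing of this step and read off what sits on its reacting atoms: `[H]/N=[C:9](/N)[CH:2](C)/[C-:6]=[O+:8]/[H]>>[H]/N=[C:9](N)\[C:6]([OH:8])=[CH:2]\C`. In this step a carbon-carbon bond forms, a carbon-carbon bond breaks, a carbon-carbon single bond becomes a double bond and a carbon-oxygen double bond becomes a single bond; the steps of its class, steps that start from one molecule, taken from a public data set and computed anew, all share this pattern of bonds between the same elements. The class takes in which changing bonds share an atom and leaves out all else in a structure; in size the members go up to 10 non-hydrogen atoms.

What do you have on the left? One open-chain molecule. C9 carries a doubly bonded imine nitrogen with its hydrogen and an amino group, and it is joined to C2. C2 bears one hydrogen and a methyl group, and its third neighbour is C6. And C6? It is drawn with a formal negative charge and has two neighbours, C2 and O8, while O8 is drawn with a formal positive charge and carries a hydrogen. Now, what has to change between these atoms? C9 changes its carbon partner: the new bond C6-C9 forms and C9-C2 breaks. C6-O8 drops to a single bond, and C6-C2 rises to a double bond. Where do the reacting atoms stand at the saddle point? C2, C6 and C9 form a ring of three there, and O8 lies outside it. The product carries no formal charges, and C6 now bears C9, a hydroxyl group at O8 and its double bond to C2.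

On geometries from B3LYP-D3(BJ)/def2-SVP throughout: electronic energies in the gas phase, with barriers from the minimum at the reactant end of the path. At B3LYP/def2-SVP this step's barrier is 19.1 kcal/mol, at B3LYP-D3(BJ)/def2-SVP 19.4 kcal/mol: a move by +0.3 kcal/mol. Its class, 62 steps computed alike, has a median of +0.1 kcal/mol for that change, with eight of ten from -0.1 kcal/mol to +0.5 kcal/mol: this step lies inside that span. The class's median move is small, +0.1 kcal/mol, so it is the allowance that counts; what carries over to a next step computed alike is the barrier at B3LYP/def2-SVP plus the class's median, with an allowance of 0.4 kcal/mol, as an estimate of the barrier at B3LYP-D3(BJ)/def2-SVP: it held in eight of ten or more of these steps. If nothing is added, this step's barrier at B3LYP/def2-SVP is 0.3 kcal/mol off the one at B3LYP-D3(BJ)/def2-SVP; the sum with the median, 19.2 kcal/mol, is 0.2 kcal/mol off, within the allowance. This step is itself among the 62 steps counted.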